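`C[C:9]#[N+:2][CH2-:1].COC(=O)C[C:5]#[C:3]C`

Two bonds have to be made, C9-C3 and C1-C5, in `C[C:9]#[N+:2][CH2-:1].COC(=O)C[C:5]#[C:3]C>>COC(=O)C[C:5]1=[C:3](C)[C:9](C)=[N:2][CH2:1]1`.

The step drawn here, read from left to right, is a 1,3-dipolar cycloaddition of a nitrile ylide to an alkyne.

What stands on the left? The nitrile ylide is a chain running C9, N2, C1. C9 carries a methyl group and is triple-bonded to N2, N2 carries the formal positive charge, and C1, a methylene end, carries the formal negative charge. The alkyne has its triple bond between C3 and C5. C3 carries a methyl group, and C5 carries a methylene group that leads on to a methyl ester group.

What stands on the right? One molecule, with a five-membered ring of four carbons and one nitrogen, in the sequence C1, C5, C3, C9, N2 and back to C1.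

Where do the new bonds lie? C9-C3 joins the two carbons that carry methyl groups. C1-C5 joins the methylene end of the ylide to the alkyne carbon with the ester side chain.

What is gone? C3-C5 is triple on the left and double in the ring, and the link between C9 and N2 is likewise triple on the left and double in the ring. The formal charges on N2 and C1 are gone as well.

Reaction energies are differences between the separate, relaxed molecules of the two sides; one set of geometries, optimised at B3LYP-D3(BJ)/def2-SVP, serves both levels; electronic energies in the gas phase are used throughout.

This step's reaction energy is -91.2 kcal/mol at M06-2X/def2-TZVP and -96.7 kcal/mol at ωB97M-V/def2-TZVP: a shift of -5.5 kcal/mol.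

Within the class, over 296 counted steps, the same change of level shifts the reaction energy by -4.8 kcal/mol in the median, by -5.7 kcal/mol to -4.2 kcal/mol in eight of ten; this step, one of those counted, lies inside that span.

With a further step of this class in hand, its reaction energy at M06-2X/def2-TZVP less 4.8 kcal/mol stands for the one at ωB97M-V/def2-TZVP, usually to within 0.9 kcal/mol (how far the span above reaches from its median); that margin is on the change of level alone.

Worked on this step, -91.2 kcal/mol less 4.8 kcal/mol makes -96.0 kcal/mol, against -96.7 kcal/mol at ωB97M-V/def2-TZVP, 0.7 kcal/mol away, inside the margin.

How often such an estimate holds was counted on some computed cases of the class; for further cases it may hold less often.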